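The bonds to be made and broken are read from the labels of the reaction `C[Si:6](C)(C)[CH2:2][C:4](c1ccccc1)=[O:8]>>C[Si:6](C)(C)[O:8][C:4](c1ccccc1)=[CH2:2]`. The step drawn here, read from left to right, is a 1,3-shift of a silyl group from carbon to oxygen. The bond to be made is Si6-O8, and the bond to be broken is Si6-C2. The reactant is a neutral ketone with a trimethylsilyl group on the carbon next to the carbonyl carbon. Its silicon atom, Si6, carries three methyl groups and C2 as its fourth substituent. C2 is a methylene carbon: it bears two hydrogens and is bonded to both Si6 and C4. C4 is the carbonyl carbon; it bears a phenyl ring, is singly bonded to C2 and doubly bonded to O8. O8 has C4 as its sole neighbour. Si6 and O8 are separated by C2 and C4 in the drawn chain, and this chain of four atoms holds every change of the step. Two further bonds change in the same step, with neither forming nor breaking: C2-C4 rises to a double bond and C4-O8 drops to a single bond. The methyl groups on silicon, the two hydrogens on C2 and the phenyl ring on C4 keep their bonds as drawn. The product is a silyl enol ether and an isomer of the reactant. New in it are the Si6-O8 bond, which makes O8 the link between silicon and C4, and the C2-C4 double bond, which leaves C2 as a terminal methylene carbon and C4 bearing the phenyl ring and O8. Both barriers count from the reactant at its lowest located minimum, at B3LYP-D3(BJ)/def2-SVP in the gas phase, with geometries and harmonic frequencies of that level; in this class one molecule passes through the saddle point. Zero-point energy is what a molecule's vibrations keep at absolute zero; a barrier takes in its change from starting point to saddle point. 33.6 kcal/mol in electronic energy, 32.4 kcal/mol with zero-point energy: a correction of -1.2 kcal/mol. 135 reactions counted for the class: a median correction of -1.0 kcal/mol, four in five between -1.2 kcal/mol and -0.8 kcal/mol. Among these reactions a correction of -1.0 kcal/mol brought the electronic barrier to the one with zero-point energy, within a margin of 0.2 kcal/mol, in at least four cases in five. For this reaction the median correction gives 32.6 kcal/mol, the computed barrier 32.4 kcal/mol: a gap of 0.2 kcal/mol, inside the margin.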